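A sceptic starts with what the drawings alone can settle. The difluoromethyl member reacts as `FC(F)[C:7]#[N+:3][S-:9].C1CC[C:4](=[O:8])C1>>FC(F)[C:7]1=[N:3][S:9][C:4]2(CCCC2)[O:8]1`, and the cyanomethyl member as `N#CC[C:7]#[N+:3][S-:9].C1CC[C:4](=[O:8])C1>>N#CC[C:7]1=[N:3][S:9][C:4]2(CCCC2)[O:8]1`. Both reactions start from the same ketone, `O=C1CCCC1`. The one difference is the group on C7: difluoromethyl in one reaction, cyanomethyl in the other.

Where does that group sit relative to the reacting atoms? It is attached directly to C7, and C7 is itself a reacting atom. C7-O8 forms at that carbon, S9-C4 forms at the far end of the chain, and a ring closes. As drawn, C7-N3 drops to a double bond and O8-C4 drops to a single bond. S9 stands two bonds from C7, and the ketone carbon C4 is joined to the varied end only through the new bonds.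

A drawing gives no barrier and no charge, so the open questions have to be put plainly. Does the change on C7 alter the barrier, and by how much? Does it alter the balance between the two new bonds? Does anything reach S9?

For the energies, energies are given in electronic energy at ωB97M-V/def2-TZVP//B3LYP-D3(BJ)/def2-SVP in the gas phase, unless something else is named, and a barrier is counted from the separated molecules. In the calculation, from the cyanomethyl member to the difluoromethyl member the barrier in electronic energy above the separated molecules at ωB97M-V/def2-TZVP//B3LYP-D3(BJ)/def2-SVP in the gas phase goes up by 1.8 kcal/mol, from 4.6 kcal/mol to 6.4 kcal/mol.

A gap between two barriers says nothing yet about the structures at the saddle points, and those have to be examined next. The bond orders are of Wiberg's kind, in the IAO basis and the charges are IAO charges, at B3LYP-D3(BJ)/def2-SVP.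

The bond to ask about is the one that forms at the substituted carbon, C7-O8, and its measure is the partner bond S9-C4. Which of the two has come further in each member? C7-O8 and S9-C4 are about equally far along at the transition state of the difluoromethyl member, and C7-O8 and S9-C4 are about equally far along at the transition state of the cyanomethyl member. Where on the path do these saddle points stand? The transition state is early in both members. What about the overall progress and the two atoms of the carbonyl group? The two members are about the same in the mean share of their change in bond order that the two forming bonds have made, the charge on O8, the charge on C4 and the synchronicity, all at the transition state.

That leaves the atoms of the varied end. What charge does C7 carry, the atom bearing the group? The charge on C7 at the transition state of the difluoromethyl member, 0.19 e, is more negative than that at the transition state of the cyanomethyl member, 0.23 e. And S9, two bonds away? The charge on S9 at the transition state of the difluoromethyl member, -0.05 e, is more positive than that at the transition state of the cyanomethyl member, -0.09 e.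

Where does each step end? The reaction energy in electronic energy between the separate, relaxed molecules of the two sides at ωB97M-V/def2-TZVP//B3LYP-D3(BJ)/def2-SVP in the gas phase for the cyanomethyl member, -43.9 kcal/mol, and that for the difluoromethyl member, -43.7 kcal/mol, are about the same.

One check remains for a sceptic: what do the barriers look like with the method that produced the geometries? The barrier in electronic energy above the separated molecules at B3LYP-D3(BJ)/def2-SVP in the gas phase for the cyanomethyl member, 1.6 kcal/mol, is lower than that for the difluoromethyl member, 3.5 kcal/mol.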